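Start with the drawing: `CC(=O)[N:1]=[S@@:3](C(C)C)[CH2:7][C:6](C)=[CH2:9]>>CC(=O)[N:1]([CH2:9][C:6](C)=[CH2:7])[S:3]C(C)C`. On the left, N1 carries an acetyl group and is double-bonded to S3. S3 also bears an isopropyl group and the methylene carbon C7. C7 is joined to C6, which carries a methyl group and a double bond to the methylene end C9. On the right, N1 holds the acetyl group, S3 and C9, and S3 keeps its isopropyl group.

As drawn, from left to right, this step is a [2,3] rearrangement of an allyl sulfilimine to an N-allyl sulfenamide.

What has to change? C9-N1 forms and C7-S3 breaks; C6-C7 rises to a double bond, and C9-C6 and N1-S3 each drop to a single bond.

A drawing carries no energy, and a barrier is worth nothing to a sceptic until its level is named. The saddle point and the minima on both sides were optimised at B3LYP-D3(BJ)/def2-SVP in the gas phase, and every other level here is a single point on those structures. Two questions stand open. How high is the barrier at the level of the geometries? And how far does the number differ from level to level, with the structures kept as they are?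

For everything below, unless something else is named, barriers are counted from the reactant at its lowest located minimum and given in electronic energy, in the gas phase, at B3LYP-D3(BJ)/def2-SVP.

What does the level of the geometries itself give? The calculation finds a barrier of 14.2 kcal/mol in electronic energy above the reactant at its lowest located minimum at B3LYP-D3(BJ)/def2-SVP in the gas phase. And on the same basis set? The computed value there is a barrier of 16.4 kcal/mol in electronic energy above the reactant at its lowest located minimum at B3LYP/def2-SVP//B3LYP-D3(BJ)/def2-SVP in the gas phase. And with a different basis set? Single points give a barrier of 14.4 kcal/mol in electronic energy above the reactant at its lowest located minimum at B3LYP-D3(BJ)/6-31G(d)//B3LYP-D3(BJ)/def2-SVP in the gas phase. A sceptic next changes the functional. The same structures carry a barrier of 21.1 kcal/mol in electronic energy above the reactant at its lowest located minimum at ωB97X-D/def2-SVP//B3LYP-D3(BJ)/def2-SVP in the gas phase. Then comes another basis set with that functional, and the step shows a barrier of 25.3 kcal/mol in electronic energy above the reactant at its lowest located minimum at ωB97X-D/def2-TZVP//B3LYP-D3(BJ)/def2-SVP in the gas phase.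

What lies between the two ends of the step, level by level? The level of the geometries gives a reaction energy of -27.0 kcal/mol in electronic energy between the reactant and the product, each at its lowest located minimum at B3LYP-D3(BJ)/def2-SVP in the gas phase. Next stand a reaction energy of -27.0 kcal/mol in electronic energy between the reactant and the product, each at its lowest located minimum at B3LYP/def2-SVP//B3LYP-D3(BJ)/def2-SVP in the gas phase and a reaction energy of -24.7 kcal/mol in electronic energy between the reactant and the product, each at its lowest located minimum at B3LYP-D3(BJ)/6-31G(d)//B3LYP-D3(BJ)/def2-SVP in the gas phase. The other functional brings a reaction energy of -29.3 kcal/mol in electronic energy between the reactant and the product, each at its lowest located minimum at ωB97X-D/def2-SVP//B3LYP-D3(BJ)/def2-SVP in the gas phase and a reaction energy of -20.4 kcal/mol in electronic energy between the reactant and the product, each at its lowest located minimum at ωB97X-D/def2-TZVP//B3LYP-D3(BJ)/def2-SVP in the gas phase.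

How large is each difference from the level of the geometries? Take the barriers again, in the same order. In electronic energy in the gas phase, the change from B3LYP-D3(BJ)/def2-SVP to B3LYP/def2-SVP//B3LYP-D3(BJ)/def2-SVP raises the barrier, counted from the reactant at its lowest located minimum, by 2.2 kcal/mol. For the change of basis set, in electronic energy in the gas phase, the change from B3LYP-D3(BJ)/def2-SVP to B3LYP-D3(BJ)/6-31G(d)//B3LYP-D3(BJ)/def2-SVP moves the barrier, counted from the reactant at its lowest located minimum, by 0.2 kcal/mol: the two values count as about the same. Turning to the other functional, in electronic energy in the gas phase, the change from B3LYP-D3(BJ)/def2-SVP to ωB97X-D/def2-SVP//B3LYP-D3(BJ)/def2-SVP raises the barrier, counted from the reactant at its lowest located minimum, by 6.9 kcal/mol. And for the remaining level, in electronic energy in the gas phase, the change from B3LYP-D3(BJ)/def2-SVP to ωB97X-D/def2-TZVP//B3LYP-D3(BJ)/def2-SVP raises the barrier, counted from the reactant at its lowest located minimum, by 11.1 kcal/mol.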